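The groups at the reacting atoms can be read from the drawn reaction, `FC(F)(F)c1cccc([CH2:6][OH:9])c1.C/[CH:3]=[N:4]/C>>FC(F)(F)c1cccc([CH:6]=[O:9])c1.C[CH2:3][NH:4]C`. As drawn, from left to right, this step is an uncatalysed transfer of two hydrogens from an alcohol to an imine. The alcohol `[OH:9][CH2:6]c1cccc(C(F)(F)F)c1` is a primary benzylic alcohol: C6 bears the hydroxyl oxygen O9, a benzene ring and two hydrogens, of which H6 is the one that moves. The hydroxyl hydrogen H9 stands on O9. The ring carries a trifluoromethyl group meta to the ring carbon that holds C6, and both positions ortho to that carbon carry hydrogen. The imine `C/[CH:3]=[N:4]/C` has a double bond between C3 and N4. C3 bears a methyl group and one hydrogen, and N4 bears a methyl group and no hydrogen. Neither molecule carries a formal charge.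

On the alcohol side, two bonds are lost: H6-C6 breaks and O9-H9 breaks. On the imine side, two bonds are new: H6-C3 forms and H9-N4 forms. H6 thus passes from carbon to carbon, and H9 from oxygen to nitrogen. C6-O9 rises to a double bond, and C3-N4 drops to a single bond. The trifluoromethyl group, the ring and the two methyl groups of the imine stand outside these changes. The products are the aldehyde `[O:9]=[CH:6]c1cccc(C(F)(F)F)c1`, in which C6 bears the ring, one hydrogen and the doubly bonded O9, and the secondary amine `C[CH2:3][NH:4]C`, in which C3 now bears the former H6 as its second hydrogen and N4 bears the former H9 between an ethyl and a methyl group.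

Barriers from the separated molecules, in electronic energy, in the gas phase, on geometries optimised at B3LYP-D3(BJ)/def2-SVP. This step's barrier reads 15.9 kcal/mol at B3LYP-D3(BJ)/def2-SVP and 20.8 kcal/mol at B3LYP-D3(BJ)/def2-TZVP, a move by +4.9 kcal/mol. For that change the class's median is +6.1 kcal/mol over 31 steps computed alike; eight of ten lie between +5.0 kcal/mol and +7.1 kcal/mol; this step lies under the lower end of that span. The barrier at B3LYP-D3(BJ)/def2-SVP with the class's median added came within 1.1 kcal/mol of the barrier at B3LYP-D3(BJ)/def2-TZVP in eight of ten or more of these steps: allow for as much on a next step of the class. For this step the sum did not come within the allowance: 22.0 kcal/mol, 1.2 kcal/mol from its barrier at B3LYP-D3(BJ)/def2-TZVP.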